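In the cyclobutanone `O=C1CC[C@@H]1OC(F)(F)F`, a ketone carbonyl group and a trifluoromethoxy group sit on neighbouring ring carbons. The labelled reaction is `O=[C:5]1[CH2:2][CH2:3][C@@H:8]1OC(F)(F)F>>O=[C:5]=[CH2:2].FC(F)(F)O[CH:8]=[CH2:3]`. The step drawn here, read from left to right, is a [2+2] cycloreversion of a cyclobutanone to a ketene and an alkene.

The four-membered ring runs from C5 through C2, C3 and C8 back to C5. C5 is the carbonyl carbon: it bears the oxygen by a double bond and has C2 and C8 as its ring neighbours. C8 carries one hydrogen and the trifluoromethoxy group, which is attached through its oxygen, and C8 is the one stereocentre of the molecule. The three fluorine atoms all stand on the carbon of that group, two bonds away from C8. C2 and C3 are methylene carbons, each with two hydrogens and no substituent, and C3 lies across the ring from C5.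

Two ring bonds break, C2-C3 and C8-C5. These two bonds share no atom, so each of the four ring carbons parts from one ring neighbour. C2-C5 rises to a double bond, and so does C3-C8. The carbonyl oxygen stays on C5, the trifluoromethoxy group stays on C8, and every hydrogen stays on its carbon.

No ring remains in the two products. In the ketene `[CH2:2]=[C:5]=O`, C5 now bears two double bonds, one to oxygen and one to C2, and C2 is a methylene end. In the alkene `[CH2:3]=[CH:8]OC(F)(F)F`, C8 now bears the hydrogen, the trifluoromethoxy group and a double bond to the methylene end C3, and it is no longer a stereocentre.

B3LYP-D3(BJ)/def2-SVP for energies, geometries and harmonic frequencies alike, an ideal gas at 298.15 K and 1 atm; in this class one molecule passes through the saddle point, and barriers count from the reactant at its lowest located minimum. A Gibbs free energy of activation adds to the electronic barrier the changes in zero-point energy, thermal enthalpy and, times minus the temperature, entropy. In electronic energy 52.3 kcal/mol, in free energy 49.7 kcal/mol: this reaction's correction comes to -2.6 kcal/mol. One molecule keeps its translation and nearly all its rotation: the entropy term alone comes to -0.1 kcal/mol. 44 reactions of the class are counted: their median correction is -1.9 kcal/mol, and four of five run from -2.7 kcal/mol to -1.4 kcal/mol; here it lies inside that range. Among these reactions a correction of -1.9 kcal/mol brought the electronic barrier to the one in free energy, within a margin of 0.8 kcal/mol, in at least four cases in five. Here: 52.3 kcal/mol less 1.9 kcal/mol leaves 50.4 kcal/mol, against 49.7 kcal/mol computed: 0.7 kcal/mol apart, inside the margin.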